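I read the drawing first. `O=[C:5]=[CH:8]F` has C5 in the middle: a doubly bonded oxygen on one side, C8 on the other. C8 carries a fluorine and a hydrogen. `[O:9]=[CH:1]C(F)F` is an aldehyde. Its carbon C1 carries a hydrogen and a difluoromethyl group, and its oxygen is O9.

Now the bonds. C8-C1 forms. C5-O9 forms. C8-C5 drops to a single bond, and C1-O9 drops to a single bond. I write down the ring atoms in order: C5, C8, C1, O9. The product `O=[C:5]1[O:9][C@@H:1](C(F)F)[C@H:8]1F` holds a four-membered ring. C5 keeps its doubly bonded oxygen. C8 keeps its fluorine. C1 keeps its difluoromethyl group. That much I can commit to from the drawing alone.

What should happen next? Here is what a forecaster expected from the structures alone. The forecaster reasoned that C5 should be strongly electrophilic and that O9 should be the nucleophilic end of the carbonyl. It concluded that O9 would reach C5 first. The forecaster thought that C8-C1 would lag because the ketene end would have to twist. It reasoned that the difluoromethyl group would make O9 less nucleophilic. The forecaster argued that the fluorine on C8 would make that end less nucleophilic. It concluded that both groups should raise the barrier. It pictured C5-O9 as largely set at the transition state, with C8-C1 forming only after it. It judged that the transition state would be central overall. It concluded that the path would run in two stages through a single transition state, and it expected a zwitterion-like region before ring closure.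

Now I follow the path from the two partners to the ring. What follows is electronic energy at B3LYP-D3(BJ)/def2-SVP in the gas phase wherever nothing else is named, with each barrier counted from the complex of the two partners. Bond orders are Wiberg bond orders in the IAO basis.

My first question is where the saddle point sits. In the calculation, the transition state comes at 25% of the stretch of the path in which the bonds change. At that place I look at the two new contacts, C8-C1 and C5-O9. 25% into the stretch of the path in which the bonds change, the electronic energy at B3LYP-D3(BJ)/def2-SVP in the gas phase stands at 14.5 kcal/mol above the complex of the two partners; C8-C1 is 2.31 Å long (bond order 0.24), C5-O9 is 1.97 Å long (0.29). C5-O9 is less far along here than in the blind forecast, which had it largely set at the transition state.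

I fix the height of the pass next. The computed climb is a barrier of 14.5 kcal/mol in electronic energy above the complex of the two partners at B3LYP-D3(BJ)/def2-SVP in the gas phase. Right beside it I set a barrier of 16.4 kcal/mol in electronic energy above the complex of the two partners at ωB97M-V/def2-TZVP//B3LYP-D3(BJ)/def2-SVP in the gas phase. On the height itself, the blind forecast of 30.0 kcal/mol for the barrier in electronic energy above the complex of the two partners at B3LYP-D3(BJ)/def2-SVP in the gas phase lies 15.5 kcal/mol over the calculated value.

Now the place of the saddle on the path. The blind forecast that the transition state would be central does not hold: judged by how far the bond changes have come, the transition state is early.

How do the two new bonds stand against each other at the transition state? C5-O9 and C8-C1 are about equally far along at the transition state. And the sequence along the path? The blind forecast that C5-O9 would change before C8-C1 along the path stays open: the calculation does not settle it.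

I walk on to the product end. The ring is what I look at there: the same two bonds, at the close of the stretch. 99% into the stretch of the path in which the bonds change, the electronic energy at B3LYP-D3(BJ)/def2-SVP in the gas phase stands at 29.9 kcal/mol below the complex of the two partners; C8-C1 is 1.59 Å long (bond order 0.92), C5-O9 is 1.39 Å long (0.97).

That leaves the shape of the path: the blind forecast that the path would run in two stages does not hold: along the path the bonds change in one stage.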